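`C[C:6]1=[C:4](C)[C@@H:3](C(F)(F)F)[C:7]1=O`

Consider a four-membered ring that holds a ketone carbon and a carbon-carbon double bond. C6 and C4, the two ends of that double bond, each carry a methyl group. C3 carries one hydrogen and the trifluoromethyl group, and it stands between C4 and the carbonyl carbon C7, which is bonded to C6. The reaction as drawn is `C[C:6]1=[C:4](C)[C@@H:3](C(F)(F)F)[C:7]1=O>>C[C:6](/[C:4](C)=[CH:3]/C(F)(F)F)=[C:7]=O`. As drawn, from left to right, this step is an electrocyclic ring opening of a cyclobutenone to a vinylketene. Reading across the arrow, C7-C3 breaks, C7-C6 rises to a double bond, C4-C3 rises to a double bond, and C6-C4 drops to a single bond, all in the same step. C3 is drawn with a defined configuration, and in the product it is an alkene carbon bearing the trifluoromethyl group.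

How high is the saddle point between these two structures? From which minimum is that height counted, and what becomes of the number when the geometries stay and the method for the energy is exchanged? How does the product stand against the reactant?

To fix terms, what follows is electronic energy at ωB97M-V/def2-TZVP on geometries from B3LYP-D3(BJ)/def2-SVP in the gas phase wherever nothing else is named, with each barrier counted from the reactant at its lowest located minimum. The ring opening carries a 29.0 kcal/mol barrier in electronic energy above the reactant at its lowest located minimum at ωB97M-V/def2-TZVP//B3LYP-D3(BJ)/def2-SVP in the gas phase.

Only one molecule enters here. The path ends on the reactant side in a minimum, and that minimum is a starting point of its own. From that point the calculation finds a 29.0 kcal/mol barrier in electronic energy above the minimum at the reactant end of the path at ωB97M-V/def2-TZVP//B3LYP-D3(BJ)/def2-SVP in the gas phase.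

The next variation concerns the method alone. On the geometries optimised at B3LYP-D3(BJ)/def2-SVP, the saddle point's and those of the minima on both sides, the barrier in electronic energy above the reactant at its lowest located minimum in the gas phase comes to 26.3 kcal/mol at B3LYP-D3(BJ)/def2-SVP, 28.4 kcal/mol at M06-2X/6-311+G(d,p), 29.9 kcal/mol at ωB97X-D/6-311+G(d,p) and 29.0 kcal/mol at ωB97M-V/def2-TZVP. Two of these methods can also be read against the method that supplied the geometries. Set against B3LYP-D3(BJ)/def2-SVP, M06-2X/6-311+G(d,p)//B3LYP-D3(BJ)/def2-SVP raises the barrier, counted from the reactant at its lowest located minimum, by 2.1 kcal/mol, both in electronic energy in the gas phase. Likewise, set against B3LYP-D3(BJ)/def2-SVP, ωB97X-D/6-311+G(d,p)//B3LYP-D3(BJ)/def2-SVP raises the barrier, counted from the reactant at its lowest located minimum, by 3.6 kcal/mol, both in electronic energy in the gas phase.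

There remains the far end of the path. The ring opening has an 8.4 kcal/mol reaction energy in electronic energy between the minima at the two ends of the path at ωB97M-V/def2-TZVP//B3LYP-D3(BJ)/def2-SVP in the gas phase. The path also shows a 7.2 kcal/mol reaction energy in electronic energy between the minima at the two ends of the path at B3LYP-D3(BJ)/def2-SVP in the gas phase.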